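`FC(F)(F)[C:10]([CH:5]=[C:8]=[O:9])=[O:3].C[C:1](CF)=[O:2]`

One group separates the two reactions: the substituent on C10 is trifluoromethyl in `O=C=CC(=O)C(F)(F)F` and phenoxy in `O=C=CC(=O)Oc1ccccc1`. Each of these molecules meets the same ketone, `CC(=O)CF`. With labels on the reacting atoms, the trifluoromethyl member is drawn as `FC(F)(F)[C:10]([CH:5]=[C:8]=[O:9])=[O:3].C[C:1](CF)=[O:2]>>C[C@@:1]1(CF)[O:3][C:10](C(F)(F)F)=[CH:5][C:8](=[O:9])[O:2]1`, and the phenoxy member as `c1ccc(O[C:10]([CH:5]=[C:8]=[O:9])=[O:3])cc1.C[C:1](CF)=[O:2]>>C[C@@:1]1(CF)[O:3][C:10](Oc2ccccc2)=[CH:5][C:8](=[O:9])[O:2]1`. In both, two new bonds form, O3-C1 and C8-O2. The product holds a six-membered ring of C1, O3, C10, C5, C8 and O2. The ketone contributes C1 and O2, the other molecule O3, C10, C5 and C8. The varied group stands directly on a reacting atom. C10 gains no new neighbour, yet its two ring bonds change: O3-C10 drops to a single bond and C10-C5 rises to a double bond. In the same step C5-C8 and C1-O2 drop to single bonds.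

What does replacing one group by the other do to the barrier? What do the two new bonds look like at the transition state, and where does the step end?

As a convention, unless something else is named, an energy here is an electronic energy at ωB97M-V/def2-TZVP on geometries from B3LYP-D3(BJ)/def2-SVP in the gas phase, and a barrier is counted from the separated molecules. In the calculation, going from the trifluoromethyl member to the phenoxy member raises the barrier in electronic energy above the separated molecules at ωB97M-V/def2-TZVP//B3LYP-D3(BJ)/def2-SVP in the gas phase by 3.0 kcal/mol, from 2.0 kcal/mol to 5.0 kcal/mol.

Attention turns to the two saddle points. O3 is bonded to C10, the atom that carries the varied group. The bond to ask about next is O3-C1. How long is it in each member? O3-C1 at the transition state of the phenoxy member, 2.13 Å, is shorter than that bond at the transition state of the trifluoromethyl member, 2.27 Å. C5 stands between C10 and C8. The other new bond, C8-O2, comes then. C8-O2 at the transition state of the trifluoromethyl member, 1.90 Å, is longer than that bond at the transition state of the phenoxy member, 1.82 Å. Within each saddle point the two distances can be set beside each other. O3-C1 at the transition state of the trifluoromethyl member, 2.27 Å, is longer than C8-O2, 1.90 Å, and O3-C1 at the transition state of the phenoxy member, 2.13 Å, is longer than C8-O2, 1.82 Å.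

Distances are one view of the saddle point, and bond orders give a second one. By bond order is meant the Wiberg bond order in the IAO basis, at B3LYP-D3(BJ)/def2-SVP. How much of their change have the two new bonds made? The mean share of their change in bond order that the two forming bonds have made at the transition state of the phenoxy member, 32%, is larger than that at the transition state of the trifluoromethyl member, 23%. As for position on the path, the transition state is early in both members. How evenly do the two new bonds change? The synchronicity at the transition state of the trifluoromethyl member, 0.57, is smaller than that at the transition state of the phenoxy member, 0.69.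

Where does the step end? The reaction energy in electronic energy between the separate, relaxed molecules of the two sides at ωB97M-V/def2-TZVP//B3LYP-D3(BJ)/def2-SVP in the gas phase for the trifluoromethyl member, -28.2 kcal/mol, is lower than that for the phenoxy member, -18.5 kcal/mol.

Does the O3-C1 distance at the transition state go along with the barrier here? In this pair the lower barrier in electronic energy above the separated molecules at ωB97M-V/def2-TZVP//B3LYP-D3(BJ)/def2-SVP in the gas phase goes with the longer O3-C1 distance at the transition state. One comparison of energies remains. The barrier in electronic energy above the separated molecules at B3LYP-D3(BJ)/def2-SVP in the gas phase for the phenoxy member, -0.3 kcal/mol, is higher than that for the trifluoromethyl member, -4.3 kcal/mol.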